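`c1ccc([N+:6](=[CH2:8])[O-:5])cc1.O=C[CH:1]=[CH2:4]`

The nitrone `[CH2:8]=[N+:6]([O-:5])c1ccccc1` has a phenyl group and O5 on N6, and a methylene end at C8. Its partner is an alkene: C1 carries a formyl group in `[CH2:4]=[CH:1]C=O` and a methylseleno group in `[CH2:4]=[CH:1][Se]C`, and C4 is a methylene end in both. The two reactions differ in this group alone. For the formyl member the reaction as drawn is `c1ccc([N+:6](=[CH2:8])[O-:5])cc1.O=C[CH:1]=[CH2:4]>>O=C[C@@H:1]1[CH2:8][N:6](c2ccccc2)[O:5][CH2:4]1`. Two bonds form, C8-C1 and O5-C4, and a ring of five atoms closes. C8-N6 and C1-C4 each drop to a single bond. The changed group sits on C1, an atom that gains a bond.

What should such a change do? The forecaster reasoned that the formyl group would lower the alkene's empty orbital. It thought this would make the alkene a much better partner for the nitrone's filled orbital. The methylseleno group was thought to be a weak donor that would leave the alkene much like a simple olefin. The forecaster judged that the strong acceptor effect would outweigh the mild donor effect of the selenide. The forecaster expected the formyl member to have the clearly lower barrier, with a clear gap between the two.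

How high are the two barriers? Unless something else is named, barriers are counted from the separated molecules and given in electronic energy, in the gas phase, at ωB97M-V/def2-TZVP//B3LYP-D3(BJ)/def2-SVP. The blind forecast that the formyl member would have the lower barrier holds: the barrier in electronic energy above the separated molecules at ωB97M-V/def2-TZVP//B3LYP-D3(BJ)/def2-SVP in the gas phase for the formyl member, 5.4 kcal/mol, is lower than that for the methylseleno member, 11.5 kcal/mol. As for the size of the gap, the blind forecast of 4.0 kcal/mol for the gap by which the formyl member would lie below the other, both barriers taken in electronic energy above the separated molecules at ωB97M-V/def2-TZVP//B3LYP-D3(BJ)/def2-SVP in the gas phase, came out 2.1 kcal/mol too small. In the calculation, the barrier in electronic energy above the separated molecules at ωB97M-V/def2-TZVP//B3LYP-D3(BJ)/def2-SVP in the gas phase of the methylseleno member lies 6.1 kcal/mol above that of the formyl member.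

What do the two transition states look like? At each one the reacting atoms form a ring of five atoms. The formyl member's is exo and s-trans, and the methylseleno member's is exo. The group stands on C1. The bond that reaches C1 is C8-C1. C8-C1 at the transition state of the formyl member, 2.27 Å, is longer than that bond at the transition state of the methylseleno member, 2.20 Å. At the methylene end of the alkene the forming bond is O5-C4. O5-C4 at the transition state of the methylseleno member, 2.13 Å, is longer than that bond at the transition state of the formyl member, 2.02 Å.

How far have these bonds come? By bond order is meant the Wiberg bond order in the IAO basis, at B3LYP-D3(BJ)/def2-SVP. Here the mean share of their change in bond order that the two forming bonds have made at the transition state of the formyl member, 37%, and that at the transition state of the methylseleno member, 37%, are about the same. The transition state is early in both members.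

How evenly do they change? The formyl member shows a synchronicity of 0.90 at the transition state of the formyl member. The methylseleno member shows a synchronicity of 0.95 at the transition state of the methylseleno member. C8-C1 and O5-C4 are about equally far along at the transition state of the methylseleno member.

Where does each step end? The ring of the formyl member comes out with a reaction energy of -35.9 kcal/mol in electronic energy between the separate, relaxed molecules of the two sides at ωB97M-V/def2-TZVP//B3LYP-D3(BJ)/def2-SVP in the gas phase for the formyl member. That of the methylseleno member comes out with a reaction energy of -36.9 kcal/mol in electronic energy between the separate, relaxed molecules of the two sides at ωB97M-V/def2-TZVP//B3LYP-D3(BJ)/def2-SVP in the gas phase for the methylseleno member.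

Does the O5-C4 distance at the transition state go along with the barrier?

In this pair the lower barrier in electronic energy above the separated molecules at ωB97M-V/def2-TZVP//B3LYP-D3(BJ)/def2-SVP in the gas phase goes with the shorter O5-C4 distance at the transition state.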